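The bond that has to be broken in `CC[C:1]1=[CH:6][C@H:2](C)[O:5]1>>CC[C:1](/[CH:6]=[CH:2]/C)=[O:5]` is O5-C2. The step drawn here, read from left to right, is a four-electron ring opening of a 2H-oxete. The reactant is a four-membered ring of three carbons and one oxygen, with one carbon-carbon double bond in the ring. Around that ring the atoms run C1, C6, C2, O5 and back to C1. C1 is one end of the double bond; it bears an ethyl group and is joined to O5. C6, the other end of the double bond, carries one hydrogen and no other substituent. C2 is the saturated ring carbon: it bears one hydrogen and one methyl group, is joined to both C6 and O5, and is the one stereocentre of the reactant, with its configuration drawn. O5 bears no substituent beyond the two ring carbons. The molecule is neutral, and no formal charge is drawn on any atom. O5-C2 breaks, and it is the one bond lost; no pair of atoms that is unbonded in the reactant becomes bonded in the product. O5-C1 rises to a double bond, C6-C2 rises to a double bond, and C1-C6 drops to a single bond. The product is open-chain: C1 is now a carbonyl carbon that keeps its ethyl group, and in the new double bond C6-C2, C2 bears the methyl group and one hydrogen, with the methyl group and C1 drawn trans across it. The stereocentre at C2 is gone. Barriers from the reactant at its lowest located minimum, in electronic energy, in the gas phase, on geometries optimised at B3LYP-D3(BJ)/def2-SVP. This step's barrier is 23.6 kcal/mol at B3LYP-D3(BJ)/def2-SVP and 21.7 kcal/mol at B3LYP-D3(BJ)/def2-TZVP: it moves by -1.9 kcal/mol. Of its class 206 steps are computed alike: for them that move has a median of -1.8 kcal/mol, and eight of ten lie between -2.4 kcal/mol and -1.3 kcal/mol: this step lies inside that span. The barrier at B3LYP-D3(BJ)/def2-SVP with the class's median added came within 0.6 kcal/mol of the barrier at B3LYP-D3(BJ)/def2-TZVP in eight of ten or more of these steps: allow for as much on a next step of the class. Tried on this step: 21.8 kcal/mol expected, 21.7 kcal/mol found at B3LYP-D3(BJ)/def2-TZVP: off by 0.1 kcal/mol, inside the allowance.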